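`[H]/N=[C:7](\N=C)[C:2](=[O:9])[CH:1](C)C>>[O+:9]#[C-:2].[H]/N=[C:7](\N=C)[CH:1](C)C` Among the atoms of the ketone carbonyl group and its two carbon neighbours, whose charge changes the furthest toward positive on the way to the transition state? As drawn, the reactant `[H]/N=[C:7](\N=C)[C:2](=[O:9])[CH:1](C)C` is a ketone whose carbonyl carbon sits between an isopropyl group and an amidine-type carbon that bears an imine nitrogen with its hydrogen and a methylene-imine nitrogen. The products are carbon monoxide, `[O+:9]#[C-:2]`, and `[H]/N=[C:7](\N=C)[CH:1](C)C`. C1-C2 breaks, C2-C7 breaks, and C1-C7 forms.

In the calculation, where the path ends, the product molecules lie side by side in one complex.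

In e, and in the order reactant end of the path, transition state, product end, the labelled atoms bear these IAO charges, at B3LYP-D3(BJ)/def2-SVP: O9 -0.38, -0.21, -0.17; C2 0.36, 0.38, 0.16; C1 -0.12, -0.07, -0.10; C7 0.21, 0.20, 0.27.

On the carbonyl group, the largest shift toward positive charge among the labelled atoms on the way to the transition state is O9's: 0.17 e. O9 is the carbonyl oxygen, bonded to C2 alone in the drawing, and it leaves with that carbon in carbon monoxide. It is no end of C1-C2 or of C2-C7; it sits next to both, on the carbon that these two bonds share.

Again reactant end, transition state, product end of the path: the Wiberg orders (IAO basis, at B3LYP-D3(BJ)/def2-SVP) of the bonds that change: C1-C7 0.00, 0.30, 0.97; C1-C2 0.97, 0.28, 0.00; C2-C7 0.92, 1.03, 0.00; C2-O9 1.87, 2.15, 2.52.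

Around the departing carbonyl carbon, of the bonds that form or break, C1-C2, which breaks, has come furthest at the transition state, 71% of its change in bond order, and C2-C7, which breaks, least, -12%. C1-C2 joins the carbonyl carbon to the methine carbon of the isopropyl group, which bears two methyl groups. C2-C7 joins the same carbonyl carbon to the carbon that carries the two nitrogen atoms. At the transition state these three carbon atoms form a three-membered ring, with the bond to the oxygen outside it.

For the extrusion of carbon monoxide from this ketone, the calculation gives a barrier in electronic energy above the minimum at the reactant end of the path at ωB97M-V/def2-TZVP//B3LYP-D3(BJ)/def2-SVP in the gas phase that comes to 82.9 kcal/mol.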